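`O=[c:6]1[o:2][n:1][c:9](-[c:4]2ccc(-c3ccccc3F)cc2)[o:5]1`

Start with the drawing. The five-membered ring runs C6, O2, N1, C9, O5 and back to C6. C6 carries a carbonyl oxygen outside the ring. N1 has O2 on one side and C9 on the other. C9 carries the aryl group through C4, and that ring bears a second ring at its para position, with a fluorine beside the linking carbon.

The step as drawn is `O=[c:6]1[o:2][n:1][c:9](-[c:4]2ccc(-c3ccccc3F)cc2)[o:5]1>>O=[C:6]=[O:2].Fc1ccccc1-c1cc[c:4]([N:1]=[C:9]=[O:5])cc1`. The step drawn here, read from left to right, is a loss of carbon dioxide from a dioxazolone to an isocyanate (the Lossen type).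

Reading the two sides: C4-N1 forms; C4-C9, N1-O2 and C6-O5 break. C6 leaves with O2 and the carbonyl oxygen as carbon dioxide. N1, C9 and O5 end up as the isocyanate on C4, so the aryl group moves from C9 to N1.

The forecaster reasoned that the cost of stretching the nitrogen-oxygen bond and the ring carbon-oxygen bond at once would set the barrier. The forecaster judged the nitrogen-oxygen bond to be weak and expected moderate heating to be enough. The reaction energy should be strongly downhill. The forecaster reasoned that a weak nitrogen-oxygen bond would be exchanged for the very strong cumulated bonds of carbon dioxide and an aryl isocyanate.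

Now the height of the saddle point. Barriers are counted from the reactant at its lowest located minimum; unless something else is named they are given in electronic energy, in the gas phase, at ωB97M-V/def2-TZVP//B3LYP-D3(BJ)/def2-SVP. The calculation finds a 45.2 kcal/mol barrier in electronic energy above the reactant at its lowest located minimum at ωB97M-V/def2-TZVP//B3LYP-D3(BJ)/def2-SVP in the gas phase. The blind forecast of 32.0 kcal/mol for the barrier in electronic energy above the reactant at its lowest located minimum at ωB97M-V/def2-TZVP//B3LYP-D3(BJ)/def2-SVP in the gas phase came out 13.2 kcal/mol too low.

Now the other kinds of energy, one at a time. Next comes a 41.9 kcal/mol barrier in electronic energy with zero-point energy above the reactant at its lowest located minimum at ωB97M-V/def2-TZVP//B3LYP-D3(BJ)/def2-SVP in the gas phase. After that stands a 42.7 kcal/mol barrier in enthalpy above the reactant at its lowest located minimum at ωB97M-V/def2-TZVP//B3LYP-D3(BJ)/def2-SVP in the gas phase. Free energy brings a 40.3 kcal/mol barrier in free energy (harmonic, 1 atm) above the reactant at its lowest located minimum at ωB97M-V/def2-TZVP//B3LYP-D3(BJ)/def2-SVP in the gas phase.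

The treatment of low modes after Grimme places each vibration's entropy between that of a harmonic oscillator and that of a free rotor, closer to the rotor the softer the vibration, while zero-point energy and enthalpy stay harmonic. That treatment gives a 40.9 kcal/mol barrier in free energy (low modes after Grimme, 1 atm) above the reactant at its lowest located minimum at ωB97M-V/def2-TZVP//B3LYP-D3(BJ)/def2-SVP in the gas phase. The other standard state brings a 40.3 kcal/mol barrier in free energy (harmonic, 1 M) above the reactant at its lowest located minimum at ωB97M-V/def2-TZVP//B3LYP-D3(BJ)/def2-SVP in the gas phase and a 40.9 kcal/mol barrier in free energy (low modes after Grimme, 1 M) above the reactant at its lowest located minimum at ωB97M-V/def2-TZVP//B3LYP-D3(BJ)/def2-SVP in the gas phase.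

Turning to the level of theory, the barrier in electronic energy above the reactant at its lowest located minimum in the gas phase, always with the saddle point and the minima on both sides as optimised at B3LYP-D3(BJ)/def2-SVP, comes to 42.2 kcal/mol at B3LYP-D3(BJ)/def2-SVP, 41.0 kcal/mol at B3LYP-D3(BJ)/6-31G(d), 43.3 kcal/mol at ωB97X-D/6-311+G(d,p) and 45.2 kcal/mol at ωB97M-V/def2-TZVP. In electronic energy in the gas phase, the change from B3LYP-D3(BJ)/def2-SVP to B3LYP-D3(BJ)/6-31G(d)//B3LYP-D3(BJ)/def2-SVP lowers the barrier, counted from the reactant at its lowest located minimum, by 1.2 kcal/mol. In the same comparison, in electronic energy in the gas phase, the change from B3LYP-D3(BJ)/def2-SVP to ωB97X-D/6-311+G(d,p)//B3LYP-D3(BJ)/def2-SVP raises the barrier, counted from the reactant at its lowest located minimum, by 1.1 kcal/mol.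

Last, where the step leads. The path has a reaction energy in electronic energy between the minima at the two ends of the path at ωB97M-V/def2-TZVP//B3LYP-D3(BJ)/def2-SVP in the gas phase that comes to -40.6 kcal/mol. It also has a reaction energy in electronic energy between the minima at the two ends of the path at B3LYP-D3(BJ)/def2-SVP in the gas phase that comes to -45.6 kcal/mol. The step shows a reaction energy in electronic energy between the separate, relaxed molecules of the two sides at ωB97M-V/def2-TZVP//B3LYP-D3(BJ)/def2-SVP in the gas phase that comes to -37.8 kcal/mol. The blind forecast of -55.0 kcal/mol for the reaction energy in electronic energy between the separate, relaxed molecules of the two sides at ωB97M-V/def2-TZVP//B3LYP-D3(BJ)/def2-SVP in the gas phase came out 17.2 kcal/mol too low.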